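Let us begin with what the forecaster could see, and what it could not. It had the structures, the bonds that change, the level, the medium and the question. It had no number from the calculation, neither an energy nor a distance. For the next few minutes you stand in the same place. Read the step as drawn: `Cc1ccc(C[CH:5]=[O+:9][BH-:6](C)C)cc1>>Cc1ccc(C[CH2:5][O:9][B:6](C)C)cc1`.

The step drawn here, read from left to right, is a hydride shift from boron to carbon in the Lewis adduct of a borane and a carbonyl compound.

What can you read off the drawing? On the left, C5 carries one hydrogen and a methylene group that leads to a benzene ring with a methyl group at the para position. C5 is double-bonded to O9, and O9 is bound to B6. B6 carries H6 and two methyl groups. The formal charges are plus on O9 and minus on B6. On the right, the former H6 is bound to C5, O9 is singly bonded to both C5 and B6, and B6 has three neighbours. Neither O9 nor B6 has a formal charge there. So H6-C5 forms, B6-H6 breaks, and C5-O9 drops to a single bond.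

What would somebody make of that with no computer at hand? The forecaster reasoned that the cationic oxygen should make C5 strongly electrophilic. It reasoned that the boron was already loaded with a hydride ready to leave. The forecaster judged that the two methyl groups would make that hydride somewhat more willing to go. The forecaster thought the arylmethyl group would slow things a little. The forecaster argued that charge separation would disappear and that a strong bond to carbon would replace a weak bond to boron. The forecaster concluded that the step should be strongly exothermic. The forecaster judged the main cost to be geometric, with the carbonyl bending toward the moving hydrogen. From so much driving force it expected an early transition state, with the bond to boron modestly stretched and the new bond to carbon still long. The forecaster guessed a figure for the barrier and one for each of those two lengths.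

Now to the calculation. How high is the barrier? Unless something else is named, an energy here is a free energy (harmonic, 1 atm) at ωB97M-V/def2-TZVP on geometries from B3LYP-D3(BJ)/def2-SVP in the gas phase, and a barrier is counted from the minimum at the reactant end of the path. Keeping the structures of the saddle point and of the minima on both sides as B3LYP-D3(BJ)/def2-SVP gave them, the barrier in free energy (harmonic, 1 atm) above the minimum at the reactant end of the path in the gas phase is 10.7 kcal/mol at B3LYP-D3(BJ)/def2-SVP, 11.0 kcal/mol at M06-2X/6-31G(d), 9.5 kcal/mol at PBE0-D3(BJ)/def2-SVP, 10.1 kcal/mol at ωB97X-D/def2-TZVP and 9.8 kcal/mol at ωB97M-V/def2-TZVP. The blind forecast of 8.0 kcal/mol for the barrier in free energy (harmonic, 1 atm) above the minimum at the reactant end of the path at ωB97M-V/def2-TZVP//B3LYP-D3(BJ)/def2-SVP in the gas phase came out 1.8 kcal/mol too low, which counts as a hit.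

And with a medium around the molecule? Going from the gas phase to the SMD (solvation model based on density) continuum model of toluene at B3LYP-D3(BJ)/def2-SVP, in electronic energy, moves the barrier, counted from the minimum at the reactant end of the path, by 0.8 kcal/mol, which counts as about the same. Then the second medium: going from the gas phase to the SMD (solvation model based on density) continuum model of acetonitrile at B3LYP-D3(BJ)/def2-SVP, in electronic energy, raises the barrier, counted from the minimum at the reactant end of the path, by 2.0 kcal/mol.

Back to the saddle point itself. Which distances does it have? Begin with the bond that breaks. For this bond the calculation has a B6-H6 distance of 1.23 Å at the reactant end of the path and then a B6-H6 distance of 1.25 Å at the transition state. The forecast of 1.33 Å for B6-H6 came out 0.08 Å too long, which counts as a hit.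

Now the bond that forms. The finished bond has an H6-C5 distance of 1.10 Å at the product end of the path, and the optimised saddle point has an H6-C5 distance of 1.93 Å at the transition state. The forecast of 1.50 Å for H6-C5 came out 0.43 Å too short.

You have a second measure as well: bond orders are Wiberg bond orders in the IAO basis and charges are IAO charges, at B3LYP-D3(BJ)/def2-SVP. The saddle point has an H6-C5 bond order of 0.10 at the transition state and a B6-H6 bond order of 0.80. Around O9, the same structure has a C5-O9 bond order of 1.54 and a B6-O9 bond order of 0.38.

How far has each change come? H6-C5 stands at 10% of its change in bond order, and B6-H6 stands at 15% of its change in bond order. On average the two forming and breaking bonds stand at 12% of their change in bond order. Along the path the bonds change in one stage.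

Where on the path, then, does the saddle point stand? The blind forecast that the transition state would be early holds: the saddle point is early.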